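What has to happen to the bonds in `C=C[C:2](=[O:4])[C:9](C)(O)[O:8]C>>C=C[C:2]1([O:8]C)[O:4][C:9]1(C)O`, and how far apart do two kinds of calculation put its barrier?

C2-O8 and C9-O4 have to be made, C9-O8 has to be broken, and C2-O4 drops to a single bond. The steps classed with this one are steps that start from one molecule, taken from two public data sets and computed anew; they share one pattern of bonds with it: two carbon-oxygen bonds form, a carbon-oxygen bond breaks and a carbon-oxygen double bond becomes a single bond. Membership goes by the changing bonds and by which of them share an atom, not by what else the molecule bears; the largest member has 10 non-hydrogen atoms.

Let us read the reactant as it is drawn. It is an open-chain ketone with no ring anywhere. C2 is the carbonyl carbon, and O4 is the carbonyl oxygen on it. Besides O4, C2 carries a vinyl group and its neighbour C9. C9 is a saturated carbon with four substituents: C2, a methyl group, a hydroxyl group and O8. O8 is the oxygen of a methoxy group. The four reacting atoms are therefore two neighbouring carbons and one oxygen on each of them. At the saddle point the reacting atoms form a ring of four atoms.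

The product is an epoxide, and its three-membered ring consists of C2, O4 and C9. C2 now bears the methoxy group beside its vinyl group, and C9 keeps its methyl and hydroxyl groups as the second ring carbon.

Gas phase, electronic energies, barriers from the minimum at the reactant end of the path; the geometries come from B3LYP-D3(BJ)/def2-SVP. This step's barrier is 57.7 kcal/mol at M06-2X/def2-TZVP and 54.9 kcal/mol at ωB97M-V/def2-TZVP: it moves by -2.8 kcal/mol. For that change the class's median is -3.0 kcal/mol over 72 steps computed alike; eight of ten lie between -3.9 kcal/mol and -2.4 kcal/mol; this step lies inside that span. For a next step computed alike expect the barrier at ωB97M-V/def2-TZVP within 0.9 kcal/mol of its barrier at M06-2X/def2-TZVP plus the class's median: it held in eight of ten or more of these steps. On this step itself the barrier at M06-2X/def2-TZVP lies 2.8 kcal/mol from the one at ωB97M-V/def2-TZVP; the median added brings it to 54.7 kcal/mol, 0.2 kcal/mol away: within the allowance. This step is one of the 72 steps counted.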